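Student: How close can somebody come to the transition state of this cyano shift with nothing but the drawn structures?

A fair way to answer is to follow one attempt from start to finish. The forecaster could see the reactant `C=[C:4]=[C:3]([C:7]#N)[OH:6]` and the product `[H]/[O+:6]=[C-:3]\[C:4](=C)[C:7]#N`, the list of bonds that change, and the method that was going to be applied. It could see no energy, no length and no bond order. The drawings themselves say this. In the reactant the cyano carbon C7 sits on C3, which also bears the hydroxyl oxygen O6, and C3 is doubly bonded to C4, the middle carbon of the allene. In the product C7 sits on C4. So C7-C4 forms and C3-C7 breaks, and C3 is drawn with a negative formal charge beside a positively charged O6.

From there the forecaster reasoned that the cyano group would cross in a bridged fashion, with C7 partly bound to both carbons at once. It reasoned that the product side, a carbon left with a lone pair next to a hydroxyl group, should lie above the ordinary bonding of the reactant. The forecaster argued that an uphill step should put its transition state close to the product. It therefore expected the new bond to C4 to be fairly short already and the old bond to C3 to be noticeably stretched. For the barrier, the forecaster thought that the cost of the bridged arrangement and of the only partly compensated loss of a carbon-carbon bond would come on top of the reaction energy.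

Now to the calculation, beginning with the geometry. The reacting atoms C3, C4 and C7 form a ring of three atoms at the saddle point, and the path runs in one stage. The optimised saddle point has C7-C4 measuring 1.55 Å at the transition state, against C7-C4 measuring 1.44 Å at the product end of the path. On that distance, the blind forecast of 1.80 Å for C7-C4 at the transition state is 0.25 Å longer than the calculated value. The bond on the other side of the ring starts with C3-C7 measuring 1.44 Å at the reactant end of the path and shows C3-C7 measuring 1.66 Å at the transition state. The forecast of 1.95 Å for C3-C7 is 0.29 Å longer than the calculated value.

How far has each bond come? A word on the measures is needed here: the bond orders are of Wiberg's kind, in the IAO basis and the charges are IAO charges, at B3LYP-D3(BJ)/def2-SVP. By that count C7-C4 has made 70% of its change in bond order at the transition state, and C3-C7 has made 44% of its change in bond order. For the pair, on average the two forming and breaking bonds stand at 57% of their change in bond order. As to where the saddle point lies along the way, the blind forecast that the transition state would be late does not hold: the saddle point is central.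

The energies remain. The convention is this: unless something else is named, an energy here is an electronic energy at M06-2X/def2-TZVP on geometries from B3LYP-D3(BJ)/def2-SVP in the gas phase, and a barrier is counted from the minimum at the reactant end of the path. Between the two ends the calculation finds a reaction energy of 24.9 kcal/mol in electronic energy between the minima at the two ends of the path at M06-2X/def2-TZVP//B3LYP-D3(BJ)/def2-SVP in the gas phase. The climb to the saddle point was evaluated with three functionals: the barrier in electronic energy above the minimum at the reactant end of the path in the gas phase, always with the saddle point and the minima on both sides as optimised at B3LYP-D3(BJ)/def2-SVP, comes to 61.6 kcal/mol at B3LYP-D3(BJ)/def2-SVP, 64.7 kcal/mol at ωB97M-V/def2-TZVP and 64.4 kcal/mol at M06-2X/def2-TZVP. Set against the last of these values, the blind forecast of 48.0 kcal/mol for the barrier in electronic energy above the minimum at the reactant end of the path at M06-2X/def2-TZVP//B3LYP-D3(BJ)/def2-SVP in the gas phase lies 16.4 kcal/mol under the calculated value.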